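`C=CC[N:7]=[N+:1]=[N-:2].Clc1ccc([C:4]#[CH:3])cc1`

The ring in which the bonds change has five atoms: N7, N1 and N2 from the azide `C=CC[N:7]=[N+:1]=[N-:2]`, with C4 and C3 from the alkyne `Clc1ccc([C:4]#[CH:3])cc1`. In full, the step is drawn as `C=CC[N:7]=[N+:1]=[N-:2].Clc1ccc([C:4]#[CH:3])cc1>>C=CC[n:7]1[n:1][n:2][cH:3][c:4]1-c1ccc(Cl)cc1`. The step drawn here, read from left to right, is a 1,3-dipolar cycloaddition of an azide to an alkyne.

Read the partners atom by atom. In the azide chain, N7 is the nitrogen that carries the allyl group, N1 stands in the middle with the formal positive charge, and N2 is the terminal nitrogen with the formal negative charge. In the alkyne, C3 is the terminal carbon and bears the one hydrogen, and C4 bears the benzene ring, whose chlorine sits para to that attachment. Two bonds form, N7-C4 and N2-C3, and they join the two ends of the azide chain to the two carbons of the triple bond.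

On the product side the ring runs N7, N1, N2, C3, C4 and back to N7. C3 keeps its hydrogen, the allyl group stays on N7, and the chlorinated benzene ring stays on C4. The double bond of the allyl group stands outside the ring and is drawn alike on both sides, and no bond is drawn as breaking.

Along the path, two quantities are followed for each forming bond. The bond orders are of Wiberg's kind, in the IAO basis. Unless something else is named, barriers are counted from the complex of the two partners and given in electronic energy, in the gas phase, at B3LYP-D3(BJ)/def2-SVP.

For the pairs N7 with C4 and N2 with C3, coming from the reactant end, at 25% of the stretch of the path in which the bonds change, the electronic energy at B3LYP-D3(BJ)/def2-SVP in the gas phase is 19.2 kcal/mol above the complex of the two partners, with N7-C4 at 2.26 Å (bond order 0.21), N2-C3 at 2.18 Å (0.27).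

Where does the transition state lie? The transition state comes at 29% of the stretch of the path in which the bonds change.

How high does the transition state stand? The calculation gives a 19.4 kcal/mol barrier above the complex of the two partners, in electronic energy at B3LYP-D3(BJ)/def2-SVP in the gas phase. Beside it stands a 23.2 kcal/mol barrier above the complex of the two partners, in electronic energy at ωB97M-V/def2-TZVP//B3LYP-D3(BJ)/def2-SVP in the gas phase.

How far have the two forming bonds come at the transition state? The two forming bonds have made 22% of their change in bond order at the transition state, on average: by that measure (under 40% early, over 60% late) it is early; where it lies on the way, in per cent of the stretch, is another measure. Along the path the bonds change in one stage.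

Then look again at N7 with C4 and N2 with C3: at 76% of the stretch of the path in which the bonds change, the electronic energy at B3LYP-D3(BJ)/def2-SVP in the gas phase is 22.9 kcal/mol below the complex of the two partners, with N7-C4 at 1.74 Å (bond order 0.86), N2-C3 at 1.58 Å (1.04). The point at 76% of that stretch is not the path's end: its energy stands 44.2 kcal/mol above the minimum at the product end of the path. The step has a reaction energy of -67.1 kcal/mol between the minima at the two ends of the path, in electronic energy at B3LYP-D3(BJ)/def2-SVP in the gas phase.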